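Question: how high is the barrier of this step, and what does "the barrier" mean when one saddle point can be quoted as several different numbers?

The drawn reaction, `CCC(=O)c1ccc([C:9]#[N+:6][S-:1])cc1.Br[C:3]#[CH:2]>>CCC(=O)c1ccc(-[c:9]2[n:6][s:1][cH:2][c:3]2Br)cc1`, puts a benzene ring on C9, and the opposite position of that ring bears a propanoyl group. C9 is joined by a triple bond to N6, which carries S1; N6 bears a formal positive charge and S1 a formal negative charge. In the other molecule, `[CH:2]#[C:3]Br`, C3 bears the bromine and C2 bears a hydrogen, with a triple bond between these two carbons. Two new bonds are drawn, C9-C3 and S1-C2, and the bromine stays on C3. The product `CCC(=O)c1ccc(-c2nscc2Br)cc1` holds a five-membered ring of three carbons, one nitrogen and one sulfur.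

As drawn, from left to right, this step is a 1,3-dipolar cycloaddition of a nitrile sulfide to an alkyne.

What is open can be put plainly. How high does the saddle point stand above the separated molecules? What becomes of that number when the kind of energy changes, when the level changes on the same geometries, and when a continuum medium is introduced?

What follows is electronic energy at ωB97M-V/def2-TZVP on geometries from B3LYP-D3(BJ)/def2-SVP in the gas phase wherever nothing else is named, with each barrier counted from the separated molecules. On this convention, the step has a 12.2 kcal/mol barrier in electronic energy above the separated molecules at ωB97M-V/def2-TZVP//B3LYP-D3(BJ)/def2-SVP in the gas phase.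

Zero-point energy is the first term to include, and with it the step has a 12.6 kcal/mol barrier in electronic energy with zero-point energy above the separated molecules at ωB97M-V/def2-TZVP//B3LYP-D3(BJ)/def2-SVP in the gas phase. As a shift, going from electronic energy to electronic energy with zero-point energy at B3LYP-D3(BJ)/def2-SVP in the gas phase moves the barrier, counted from the separated molecules, by 0.5 kcal/mol, which counts as about the same.

The enthalpy of activation is the difference in enthalpy between the saddle point and the separated reactants, with zero-point and thermal motion included. The calculation places this quantity at a 12.3 kcal/mol barrier in enthalpy above the separated molecules at ωB97M-V/def2-TZVP//B3LYP-D3(BJ)/def2-SVP in the gas phase. As a shift, going from electronic energy to enthalpy at B3LYP-D3(BJ)/def2-SVP in the gas phase moves the barrier, counted from the separated molecules, by 0.2 kcal/mol, which counts as about the same.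

Free energy comes next, and its harmonic form yields a 22.0 kcal/mol barrier in free energy (harmonic, 1 atm) above the separated molecules at ωB97M-V/def2-TZVP//B3LYP-D3(BJ)/def2-SVP in the gas phase. The matching shift is this: going from electronic energy to free energy (harmonic, 1 atm) at B3LYP-D3(BJ)/def2-SVP in the gas phase raises the barrier, counted from the separated molecules, by 9.8 kcal/mol.

Treating the low modes after Grimme yields a 23.7 kcal/mol barrier in free energy (low modes after Grimme, 1 atm) above the separated molecules at ωB97M-V/def2-TZVP//B3LYP-D3(BJ)/def2-SVP in the gas phase. In shift form, going from electronic energy to free energy (low modes after Grimme, 1 atm) at B3LYP-D3(BJ)/def2-SVP in the gas phase raises the barrier, counted from the separated molecules, by 11.6 kcal/mol.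

The standard state is the last setting of this kind. The harmonic treatment then yields a 20.1 kcal/mol barrier in free energy (harmonic, 1 M) above the separated molecules at ωB97M-V/def2-TZVP//B3LYP-D3(BJ)/def2-SVP in the gas phase, and going from electronic energy to free energy (harmonic, 1 M) at B3LYP-D3(BJ)/def2-SVP in the gas phase raises the barrier, counted from the separated molecules, by 8.0 kcal/mol. With low modes after Grimme, the step has a 21.8 kcal/mol barrier in free energy (low modes after Grimme, 1 M) above the separated molecules at ωB97M-V/def2-TZVP//B3LYP-D3(BJ)/def2-SVP in the gas phase, and going from electronic energy to free energy (low modes after Grimme, 1 M) at B3LYP-D3(BJ)/def2-SVP in the gas phase raises the barrier, counted from the separated molecules, by 9.7 kcal/mol.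

Now the geometries stay fixed and the method changes. Side by side, the barrier in electronic energy above the separated molecules in the gas phase, always with the saddle point and the minima on both sides as optimised at B3LYP-D3(BJ)/def2-SVP, comes to 9.2 kcal/mol at B3LYP-D3(BJ)/def2-SVP, 13.6 kcal/mol at M06-2X/6-31G(d), 9.2 kcal/mol at PBE0-D3(BJ)/def2-SVP, 12.9 kcal/mol at ωB97X-D/def2-SVP and 12.2 kcal/mol at ωB97M-V/def2-TZVP. Each level can also be set against the level of the geometries. In electronic energy in the gas phase, the change from B3LYP-D3(BJ)/def2-SVP to M06-2X/6-31G(d)//B3LYP-D3(BJ)/def2-SVP raises the barrier, counted from the separated molecules, by 4.4 kcal/mol. In electronic energy in the gas phase, the change from B3LYP-D3(BJ)/def2-SVP to PBE0-D3(BJ)/def2-SVP//B3LYP-D3(BJ)/def2-SVP moves the barrier, counted from the separated molecules, by 0.1 kcal/mol, which counts as about the same. In electronic energy in the gas phase, the change from B3LYP-D3(BJ)/def2-SVP to ωB97X-D/def2-SVP//B3LYP-D3(BJ)/def2-SVP raises the barrier, counted from the separated molecules, by 3.7 kcal/mol.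

The continuum media remain. Going from the gas phase to a conductor-like polarizable continuum model of acetonitrile at B3LYP-D3(BJ)/def2-SVP, in electronic energy, raises the barrier, counted from the separated molecules, by 2.1 kcal/mol. Going from the gas phase to the SMD (solvation model based on density) continuum model of acetonitrile at B3LYP-D3(BJ)/def2-SVP, in electronic energy, raises the barrier, counted from the separated molecules, by 2.1 kcal/mol. Going from the gas phase to the SMD (solvation model based on density) continuum model of toluene at B3LYP-D3(BJ)/def2-SVP, in electronic energy, raises the barrier, counted from the separated molecules, by 1.6 kcal/mol.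

Where does the step lead? The step has a reaction energy of -75.6 kcal/mol in electronic energy between the minima at the two ends of the path at B3LYP-D3(BJ)/def2-SVP in the gas phase. The calculation also finds a reaction energy of -84.6 kcal/mol in electronic energy between the minima at the two ends of the path at ωB97M-V/def2-TZVP//B3LYP-D3(BJ)/def2-SVP in the gas phase.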